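At the reactant end of the path stands the open chain `C/[CH:9]=[C:6](\C)C[N:1]=[C:3]=N`, with every bond as drawn. The alkene carbon C9 carries a hydrogen and a methyl group; its partner C6 carries a methyl group and a methylene group. That methylene group is bonded to N1, and N1 is doubly bonded to C3, which holds a second double bond to the terminal nitrogen. The product is the bicycle `[H]/N=[C:3]1/[N:1]2C[C:6]2(C)[CH:9]1C`. Reading one structure against the other gives the list of changes. C9-C3 forms. C6-N1 forms as well. C6-C9 drops to a single bond, and N1-C3 drops to a single bond too, while the double bond from C3 to the outer nitrogen stays as drawn. In the product, N1, the methylene carbon and C6 make up a ring of three atoms, and N1, C3, C9 and C6 a ring of four atoms; the two rings share C6-N1. The reacting atoms at the transition state form a ring of four atoms, namely C9, C3, N1 and C6.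

Three questions are open. How high is the barrier? Where on the path does the transition state lie? Do the two new bonds close in one movement, or one after the other?

Two conventions come before any number. For the energies, what follows is electronic energy at B3LYP-D3(BJ)/def2-SVP in the gas phase wherever nothing else is named, with each barrier counted from the minimum at the reactant end of the path. For the bonding, the bond orders are of Wiberg's kind, in the IAO basis.

The place to begin looking is the pair of contacts across the ring of reacting atoms, carbon to carbon and carbon to nitrogen: at 3% of the stretch of the path in which the bonds change the electronic energy at B3LYP-D3(BJ)/def2-SVP in the gas phase is 29.4 kcal/mol above the minimum at the reactant end of the path, with C9-C3 at 2.20 Å (bond order 0.10), C6-N1 at 2.29 Å (0.03).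

The next thing to locate is the top of the energy profile. In the calculation, the transition state comes at 40% of the stretch of the path in which the bonds change. The climb to it comes out as a 50.0 kcal/mol barrier in electronic energy above the minimum at the reactant end of the path at B3LYP-D3(BJ)/def2-SVP in the gas phase. A single-point energy on the same geometries yields a 50.0 kcal/mol barrier in electronic energy above the minimum at the reactant end of the path at ωB97M-V/def2-TZVP//B3LYP-D3(BJ)/def2-SVP in the gas phase.

Beyond the top, attention goes back to the same two contacts, now read as bonds of the two rings, and to the energy that remains at the far end of the stretch: at 99% of the stretch of the path in which the bonds change the electronic energy at B3LYP-D3(BJ)/def2-SVP in the gas phase is 31.4 kcal/mol above the minimum at the reactant end of the path, with C9-C3 at 1.52 Å (bond order 0.95), C6-N1 at 1.63 Å (0.80).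

What is left is the question of sequence between the carbon-carbon and the carbon-nitrogen closure. On this the computed bond orders decide: along the path C9-C3 changes before C6-N1.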